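Look at the chain as it is drawn, `CC(=O)/[CH:6]=[CH:8]\[CH:9]=[CH:2]/[CH:7]=[CH2:5]`. Six carbons in a row, C6, C8, C9, C2, C7 and C5, carry three double bonds that alternate with single bonds. C5 is an unsubstituted methylene end. C6, at the other end, bears the acetyl group, and that is the only substituent on the reacting carbons. The product is `CC(=O)[C@H:6]1[CH2:5][CH:7]=[CH:2][CH:9]=[CH:8]1`, a six-membered ring with the acetyl group still on C6.

What has to happen? C5-C6 forms. C5-C7, C2-C9 and C8-C6 each drop to a single bond, while C7-C2 and C9-C8 each rise to a double bond. Nothing breaks outright.

What would you say with only these drawings in hand? The forecaster reasoned that six electrons would move round a closed loop. It reasoned that such a cyclic saddle point should sit in the middle of the path, with the new bond and the averaging of the chain both midway. The forecaster thought the acetyl group would ease the closure by taking up the shifting charge, but it reasoned that some conjugation of the carbonyl with the chain would be given up as C6 pyramidalizes. The forecaster concluded that the barrier should lie somewhat under that of a bare triene. It reasoned that one loop of electrons with no resting place on the way should give a smooth path in a single stage.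

Now walk the path yourself, through the transition state in which the acetyl carbonyl is s-trans to the reacting C8-C6 double bond. Two conventions come with you. On energies, barriers are counted from the minimum at the reactant end of the path; unless something else is named they are given in electronic energy, in the gas phase, at B3LYP-D3(BJ)/def2-SVP. On the bonds, charges are IAO charges and bond orders are Wiberg bond orders in the IAO basis.

Where is the top of the hill? Keep your eye on the two chain ends: at 39% of the stretch of the path in which the bonds change the electronic energy at B3LYP-D3(BJ)/def2-SVP in the gas phase is 18.3 kcal/mol above the minimum at the reactant end of the path, with C5-C6 at 2.34 Å (bond order 0.36). That top is where you take the height of the climb, and the calculation finds a barrier in electronic energy above the minimum at the reactant end of the path at B3LYP-D3(BJ)/def2-SVP in the gas phase that comes to 18.3 kcal/mol. On the same geometries, a second method yields a barrier in electronic energy above the minimum at the reactant end of the path at ωB97M-V/def2-TZVP//B3LYP-D3(BJ)/def2-SVP in the gas phase that comes to 21.3 kcal/mol.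

How does the height stand beside what was said from the drawings alone? The blind forecast of 27.0 kcal/mol for the barrier in electronic energy above the minimum at the reactant end of the path at B3LYP-D3(BJ)/def2-SVP in the gas phase came out 8.7 kcal/mol too high.

And the place of the saddle point on the path? Here the blind forecast that the transition state would be central does not hold: judged by how far the bond changes have come, the transition state is early.

Now go on to the product end and look again at the distance between the two former chain ends. What do you find there? The ring is closing: at 98% of the stretch of the path in which the bonds change the electronic energy at B3LYP-D3(BJ)/def2-SVP in the gas phase is 15.1 kcal/mol below the minimum at the reactant end of the path, with C5-C6 at 1.63 Å (bond order 0.94).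

One question is left, the number of stages between those two ends: the blind forecast that the path would run in one stage holds: the path has a single stage.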